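`CC/[CH:6]=[N+:3](/C)[O-:9].CO[C:2](C)=[CH2:4]`

When someone quotes "the barrier" of this step, which number do they mean, given that a calculation offers several?

Begin with the ring of atoms in which the bonds change: C6, N3, O9, C4 and C2, five atoms in all. The reaction as drawn is `CC/[CH:6]=[N+:3](/C)[O-:9].CO[C:2](C)=[CH2:4]>>CC[C@@H:6]1[N:3](C)[O:9][CH2:4][C@:2]1(C)OC`. As drawn, from left to right, this step is a 1,3-dipolar cycloaddition of a nitrone to an alkene. On the left, C6 carries an ethyl group and is double-bonded to N3, which carries a methyl group and the negatively charged O9. The other molecule has C2, bearing a methyl and a methoxy group, double-bonded to the methylene end C4. Two bonds form, C6-C2 and O9-C4. C6-N3 drops to a single bond, and C2-C4 drops to a single bond. The transition state is the endo one, with methyl as the reference group.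

There is only one saddle point here, yet its height depends on what we ask. Which kind of energy do we use? From which zero do we count? How far does the number move with each choice?

We need a convention to start from: here the level is ωB97M-V/def2-TZVP//B3LYP-D3(BJ)/def2-SVP in the gas phase, energies are told in electronic energy and a barrier is measured from the separated molecules, save where something else is named. On that footing the calculation arrives at a barrier of 26.5 kcal/mol above the separated molecules, in electronic energy at ωB97M-V/def2-TZVP//B3LYP-D3(BJ)/def2-SVP in the gas phase.

Now walk through the kinds of energy one at a time, keeping the separated molecules as the zero. Zero-point energy comes in at this stage, with a barrier of 27.7 kcal/mol above the separated molecules, in electronic energy with zero-point energy at ωB97M-V/def2-TZVP//B3LYP-D3(BJ)/def2-SVP in the gas phase. The enthalpy of activation is the heat taken up at constant pressure in passing from the starting point to the saddle point. For this step the enthalpy entry is a barrier of 26.9 kcal/mol above the separated molecules, in enthalpy at ωB97M-V/def2-TZVP//B3LYP-D3(BJ)/def2-SVP in the gas phase. Free energy is the next stop, and there we meet a barrier of 41.1 kcal/mol above the separated molecules, in free energy (harmonic, 1 atm) at ωB97M-V/def2-TZVP//B3LYP-D3(BJ)/def2-SVP in the gas phase. The low modes get their own treatment in the next value, a barrier of 41.5 kcal/mol above the separated molecules, in free energy (low modes after Grimme, 1 atm) at ωB97M-V/def2-TZVP//B3LYP-D3(BJ)/def2-SVP in the gas phase. The standard state is the final switch, and it brings a barrier of 39.2 kcal/mol above the separated molecules, in free energy (harmonic, 1 M) at ωB97M-V/def2-TZVP//B3LYP-D3(BJ)/def2-SVP in the gas phase. Both switches at once leave us with a barrier of 39.6 kcal/mol above the separated molecules, in free energy (low modes after Grimme, 1 M) at ωB97M-V/def2-TZVP//B3LYP-D3(BJ)/def2-SVP in the gas phase.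

Then there is the starting point of the count. Two partners can also be counted from the complex that they form. From that zero the calculation reaches a barrier of 32.8 kcal/mol above the complex of the two partners, in electronic energy at ωB97M-V/def2-TZVP//B3LYP-D3(BJ)/def2-SVP in the gas phase. The same zero carries a barrier of 36.2 kcal/mol above the complex of the two partners, in free energy (harmonic, 1 atm) at ωB97M-V/def2-TZVP//B3LYP-D3(BJ)/def2-SVP in the gas phase. How far apart do the two zeros lie? Counted from the complex of the two partners the barrier in electronic energy at B3LYP-D3(BJ)/def2-SVP in the gas phase is 9.0 kcal/mol higher than counted from the separated molecules. The depth of the complex is no sharp number here: in a double-zeta basis close partners borrow each other's basis functions, and that lowers both the complex and the transition state by a few kcal/mol against the separated molecules.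

Where does the step lead? The step shows a -10.9 kcal/mol reaction energy between the minima at the two ends of the path, in electronic energy at B3LYP-D3(BJ)/def2-SVP in the gas phase. The path has a -17.1 kcal/mol reaction energy between the minima at the two ends of the path, in electronic energy at ωB97M-V/def2-TZVP//B3LYP-D3(BJ)/def2-SVP in the gas phase.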